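`[H]/[N:1]=[C:9](/[CH:8]=[N:6]\O)[NH:4]N`

The bonds to be made and broken, N4-N6 and N4-C9, belong to the step `[H]/[N:1]=[C:9](/[CH:8]=[N:6]\O)[NH:4]N>>N[NH:4][N:6](O)[CH:8]=[C:9]=[NH:1]`. The bonds that change in this step: a nitrogen-nitrogen bond forms, a carbon-nitrogen bond breaks, a carbon-carbon single bond becomes a double bond and a carbon-nitrogen double bond becomes a single bond; the members of its class, steps that start from one molecule, drawn from a public data set and recomputed here, share this pattern. Of a structure only the changing bonds, and which of them have an atom in common, decide on membership; 9 non-hydrogen atoms is the largest member's size. The reactant is an acyclic molecule of seven non-hydrogen atoms. Its carbon C9 has three neighbours: N1, a nitrogen with one hydrogen, joined by a double bond, and N4 and C8, each joined by a single bond. N4 bears one hydrogen and a terminal amino group, which makes the substituent on C9 a hydrazino group. C8 bears one hydrogen and is joined by a double bond to N6, the nitrogen of an oxime, which carries the hydroxyl group. N4 is bonded to C9 in the reactant and to N6 in the product, so the hydrazino group changes its point of attachment within one molecule. At the saddle point four of the five labelled atoms, N4, N6, C8 and C9, form a ring, and N1 lies outside it. C8-N6 drops to a single bond, and C9-C8 rises to a double bond. The product is an open-chain ketenimine: N6 now bears N4, C8 and the hydroxyl group through single bonds, and C9 bears two double bonds, to C8 and to N1. The two barriers are taken from the minimum at the reactant end of the path; one level serves throughout, B3LYP-D3(BJ)/def2-SVP in the gas phase, for geometries and harmonic frequencies too; in this class one molecule passes through the saddle point. Vibrations keep half a quantum each even at absolute zero: the zero-point energy; its change on the way to the saddle point goes into the barrier. -2.5 kcal/mol: that is the correction of this step, whose barrier is 78.5 kcal/mol in electronic energy and 76.0 kcal/mol with zero-point energy. 56 steps of the class are counted: their median correction is -2.1 kcal/mol, and four of five run from -2.8 kcal/mol to -1.5 kcal/mol; this step's correction lies inside that range. On a further step of the class take 2.1 kcal/mol off the electronic barrier and keep a margin of 0.7 kcal/mol: that held in at least four of five counted steps. Applied here the rule yields 76.4 kcal/mol, the calculation 76.0 kcal/mol; that leaves 0.4 kcal/mol, which is inside the margin.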